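`C[N-:2][N+:4]#[C:1]C(F)(F)F.N#C[C:5]#[C:9]C#N>>C[n:2]1[n:4][c:1](C(F)(F)F)[c:5](C#N)[c:9]1C#N`

`CC[C:1]#[N+:4][N-:2]C.N#C[C:5]#[C:9]C#N>>CC[c:1]1[n:4][n:2](C)[c:9](C#N)[c:5]1C#N`

The pair shown is made of two reactions of a single class: from left to right as drawn, a 1,3-dipolar cycloaddition of a nitrile imine to an alkyne each time.

The one change between the two structures: the trifluoromethyl member has a trifluoromethyl group on C1 where the ethyl member has an ethyl group. Left-hand side, each member: two separate molecules. One is the nitrile imine, a chain C1, N4, N2 with C1-N4 drawn triple, a positive formal charge on N4, a negative formal charge on N2 and a methyl group on N2. The other is the same alkyne in both, with C5-C9 drawn triple and a cyano group on each of these two carbons. Right-hand side, each member: one molecule, a ring of five atoms running C1, N4, N2, C9, C5 and back to C1, with no formal charges left. Two bonds form, C1-C5 and N2-C9. No link between two atoms is gone, but C1-N4 and C5-C9 are gone as triple bonds: both stand as ring bonds on the right-hand side. Note for later: the changed group sits directly on C1 on both sides, so on an atom whose bonds change; in the ring, C1 is the carbon between N4 and C5.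

Lower means more negative or less positive, and a lower member is named only where the two differ by more than 1.0 kcal/mol; right-hand side less left-hand side, taken between the separate, relaxed molecules of the two sides: that is either member's reaction energy; only the medium changes; the reaction energies stay electronic and at B3LYP-D3(BJ)/def2-SVP; the same structures, those optimised in the gas phase, are used in both media.

The trifluoromethyl member has a reaction energy of -113.2 kcal/mol in the gas phase, the ethyl member one of -114.8 kcal/mol; the two differ by 1.6 kcal/mol, with the ethyl member the lower.

The reaction energies in a conductor-like polarizable continuum model of acetonitrile are -115.6 kcal/mol (the trifluoromethyl member) and -116.0 kcal/mol (the ethyl member), 0.4 kcal/mol from each other: no lower member is named.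

The ethyl member's reaction energy less the trifluoromethyl member's equals the energy of an exchange on paper, in which the ethyl member's reaction runs forwards and the trifluoromethyl member's backwards.

The step from the gas phase to the conductor-like model of acetonitrile changes the reaction energy of the trifluoromethyl member by -2.4 kcal/mol and that of the ethyl member by -1.2 kcal/mol; the difference between the two changes by 1.2 kcal/mol, from -1.6 kcal/mol to -0.4 kcal/mol.

In this class, where 114 pairs of 136 reactions are counted, a pair's difference changes by a median of 0.6 kcal/mol, against 1.3 kcal/mol for a reaction energy alone, both as sizes; in eight pairs out of ten the change is 1.2 kcal/mol or less; ranking is possible in the gas phase for 87 pairs: in the conductor-like model of acetonitrile the ranking comes out the same in 80, opposite in none, too close to call in 7; that count includes this pair.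

Given a further pair from this class, estimate the difference in the conductor-like model of acetonitrile by the one in the gas phase; eight times out of ten the two lie within 1.2 kcal/mol; in 80 of the 87 ranked pairs the lower member stays the same; for a single reaction energy the median shift is 1.3 kcal/mol, two times the difference's 0.6 kcal/mol or more; whether the continuum model is right in itself, these counts do not say.

The rule, applied to this pair, misses by 1.2 kcal/mol, within the 1.2 kcal/mol allowed; in the gas phase the lower reaction energy belongs to the ethyl member; in the conductor-like model of acetonitrile the call is too close.

How often such an estimate holds was counted on some computed cases of the class; for further cases it may hold less often.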